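`C[C:4]#[C:9][C:3](C)(C)[O:1][S:8]C`

The bond C4-S8 has to be made and the bond C3-O1 has to be broken in `C[C:4]#[C:9][C:3](C)(C)[O:1][S:8]C>>C[C:4](=[C:9]=[C:3](C)C)[S@:8](C)=[O:1]`. The step drawn here, read from left to right, is a [2,3]-sigmatropic rearrangement of a propargylic sulfenate to an allenyl sulfoxide.

Read the left side atom by atom. C3 carries two methyl groups and O1; O1 is joined to S8, and S8 carries a methyl group. C3 is also joined to C9, and C9 is tied by a triple bond to C4, which carries the remaining methyl group. On the right side S8 stands on C4, and C4, C9 and C3 make a chain of two double bonds. So C9-C3 rises to a double bond, O1-S8 rises to a double bond, and C4-C9 goes from triple to double as drawn.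

What has to be known first is on which structures the energies rest. The saddle point and the minima on both sides were optimised at B3LYP-D3(BJ)/def2-SVP, and at the saddle point the reacting atoms C4, C9, C3, O1 and S8 form a ring of five atoms. Every other level here is a single point on those structures.

How high is the barrier, then, and how much of that number belongs to the level? What follows is electronic energy at B3LYP-D3(BJ)/def2-SVP in the gas phase, with each barrier counted from the minimum at the reactant end of the path, wherever nothing else is named. Of the two single points, one keeps the functional of the geometry's level and exchanges its basis set, and there going from B3LYP-D3(BJ)/def2-SVP to B3LYP-D3(BJ)/6-31G(d)//B3LYP-D3(BJ)/def2-SVP, in electronic energy in the gas phase, lowers the barrier, counted from the minimum at the reactant end of the path, by 1.2 kcal/mol. The other exchanges both, and in that case going from B3LYP-D3(BJ)/def2-SVP to ωB97M-V/def2-TZVP//B3LYP-D3(BJ)/def2-SVP, in electronic energy in the gas phase, raises the barrier, counted from the minimum at the reactant end of the path, by 2.7 kcal/mol.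

Those are differences. What do the barriers themselves come to? One set of structures, the saddle point and the minima on both sides as optimised at B3LYP-D3(BJ)/def2-SVP, gives a barrier in electronic energy above the minimum at the reactant end of the path in the gas phase of 19.7 kcal/mol at B3LYP-D3(BJ)/def2-SVP, 18.5 kcal/mol at B3LYP-D3(BJ)/6-31G(d) and 22.4 kcal/mol at ωB97M-V/def2-TZVP.

And the two ends of the path: how do they stand to each other at each level? On the geometry's own level the step carries an 8.5 kcal/mol reaction energy between the minima at the two ends of the path, in electronic energy at B3LYP-D3(BJ)/def2-SVP in the gas phase. The first single point returns a 5.2 kcal/mol reaction energy between the minima at the two ends of the path, in electronic energy at B3LYP-D3(BJ)/6-31G(d)//B3LYP-D3(BJ)/def2-SVP in the gas phase. The second single point returns a 0.4 kcal/mol reaction energy between the minima at the two ends of the path, in electronic energy at ωB97M-V/def2-TZVP//B3LYP-D3(BJ)/def2-SVP in the gas phase.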